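Take the drawing and read off which groups sit at the reacting atoms: `Clc1ccc([N:3]=[N+:7]=[N-:6])cc1.CC(=O)[C:8]#[CH:9]>>CC(=O)[c:8]1[n:6][n:7][n:3](-c2ccc(Cl)cc2)[cH:9]1`.

The step drawn here, read from left to right, is a 1,3-dipolar cycloaddition of an azide to an alkyne.

What sits on the azide? You see a benzene ring joined to N3, with a chlorine on the ring carbon para to that nitrogen. N7 is the middle nitrogen of the chain and carries the formal positive charge; N6 is the end nitrogen, carries the formal negative charge and bears no other group. And the alkyne? Its two carbons differ: C8 carries an acetyl group, a carbonyl carbon with a methyl group on it, and C9 carries a single hydrogen. Which new bonds do you have to draw? Two bonds form: N3-C9 joins the aryl-bearing nitrogen to the hydrogen-bearing carbon, and N6-C8 joins the end nitrogen to the acetyl-bearing carbon. You can now trace the five-membered ring of the product, a triazole: C8, N6, N7, N3, C9, and back to C8. What becomes of the bonds already there? N3-N7 and N7-N6, each drawn double in the azide, stand as ring bonds of the product, and C9-C8, drawn triple in the alkyne, stands as a ring bond too. The product as drawn carries no formal charges on N7 and N6.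

A barrier is counted from the separated molecules; nothing was optimised in a solvent model: the gas-phase geometries are kept, and the energy in such a model is computed on them as they are; every barrier here is an electronic energy at B3LYP-D3(BJ)/def2-SVP. This step's barrier is 12.6 kcal/mol in a conductor-like polarizable continuum model of acetonitrile and 11.5 kcal/mol in the SMD (solvation model based on density) continuum model of acetonitrile; the shift with the change of model is -1.1 kcal/mol. Across the 465 steps counted in this class, the median of the shifts is -1.1 kcal/mol, and -1.3 kcal/mol to -0.8 kcal/mol is the span of eight in ten; this step is one of the counted; it lies within that span. For a further step that belongs to this class, its barrier in the conductor-like model of acetonitrile less 1.1 kcal/mol stands for the one in the SMD model of acetonitrile; the margin on that is 0.3 kcal/mol, the farthest that the span runs from its median; the margin is on the shift alone, not on how true either model is. For the step at hand, 12.6 kcal/mol less 1.1 kcal/mol gives 11.5 kcal/mol, the very value computed in the SMD model of acetonitrile, to the tenth; with nothing taken off the gap would be 1.1 kcal/mol.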